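`CCOc1cccc([C:3]#[N+:8][S-:9])c1.Cl[C:6]#[CH:5]`

Two new bonds have to be made in this reaction, C3-C6 and S9-C5, and no bond has to break outright. C3-N8 and C6-C5 stay in place: each is drawn as a triple bond on the left and as a ring bond on the right. For the ethoxy member the whole change is written `CCOc1cccc([C:3]#[N+:8][S-:9])c1.Cl[C:6]#[CH:5]>>CCOc1cccc(-[c:3]2[n:8][s:9][cH:5][c:6]2Cl)c1`. The partner in every case is `[CH:5]#[C:6]Cl`, a carbon-carbon triple bond with chlorine on C6 and hydrogen on C5. The chain of C3, N8 and S9 takes up both ends of that triple bond, C3 bonding to the chlorine-bearing carbon and S9 to the hydrogen-bearing one. The product carries a new ring of five atoms, with nitrogen and sulfur as neighbours, joined by a single bond to the benzene ring.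

All six members share this chain, this partner and this ring. What varies is one group on the benzene ring. Read from the drawn structures, it always stands meta to the ring carbon that carries C3, with one unsubstituted ring carbon between the two positions. No atom of the group is among C3, N8, S9, C5 and C6. Its influence, if it has any, has to reach the reacting atoms through the benzene ring.

The six groups can be sorted by the atom that joins them to the ring. In the ethoxy member, `CCOc1cccc(C#[N+][S-])c1`, and the acetoxy member, `CC(=O)Oc1cccc(C#[N+][S-])c1`, that atom is an oxygen, carrying a two-carbon chain in the one and a carbonyl group in the other. In the acetyl member, `CC(=O)c1cccc(C#[N+][S-])c1`, the methoxycarbonyl member, `COC(=O)c1cccc(C#[N+][S-])c1`, and the propanoyl member, `CCC(=O)c1cccc(C#[N+][S-])c1`, it is a carbonyl carbon. The methoxymethyl member, `COCc1cccc(C#[N+][S-])c1`, has a methylene carbon in that place, and the oxygen is bonded to this methylene.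

Does the joining atom leave a mark on the height of the barrier? Do the two groups joined through oxygen stand together, and do the three joined through a carbonyl carbon? Unless something else is named, an energy here is an electronic energy at ωB97M-V/def2-TZVP on geometries from B3LYP-D3(BJ)/def2-SVP in the gas phase, and a barrier is counted from the separated molecules.

Among the groups joined through oxygen, the calculation gives a barrier for the ethoxy member of 12.8 kcal/mol in electronic energy above the separated molecules at ωB97M-V/def2-TZVP//B3LYP-D3(BJ)/def2-SVP in the gas phase. Turning to those joined through a carbonyl carbon, the barrier in electronic energy above the separated molecules at ωB97M-V/def2-TZVP//B3LYP-D3(BJ)/def2-SVP in the gas phase for the acetyl member, 11.8 kcal/mol, and that for the methoxycarbonyl member, 12.0 kcal/mol, are about the same. The other group joined through oxygen comes out with a barrier for the acetoxy member of 11.7 kcal/mol in electronic energy above the separated molecules at ωB97M-V/def2-TZVP//B3LYP-D3(BJ)/def2-SVP in the gas phase. The last carbonyl case and the group joined through a methylene carbon can be read side by side: the barrier in electronic energy above the separated molecules at ωB97M-V/def2-TZVP//B3LYP-D3(BJ)/def2-SVP in the gas phase for the propanoyl member, 11.8 kcal/mol, and that for the methoxymethyl member, 12.0 kcal/mol, are about the same. What separates the values across the six is a range of 1.1 kcal/mol between the lowest and the highest value of the barrier in electronic energy above the separated molecules at ωB97M-V/def2-TZVP//B3LYP-D3(BJ)/def2-SVP in the gas phase in the series.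

Which other quantity changes from member to member along with the barrier? The reaction energy is one place to look, the same ring being formed each time. How much energy lies between the two sides of the equation in each case? The groups joined through oxygen are again the place to start, and here the calculation has a reaction energy of -90.1 kcal/mol in electronic energy between the separate, relaxed molecules of the two sides at ωB97M-V/def2-TZVP//B3LYP-D3(BJ)/def2-SVP in the gas phase for the ethoxy member. The second of that pair comes to a reaction energy of -91.1 kcal/mol in electronic energy between the separate, relaxed molecules of the two sides at ωB97M-V/def2-TZVP//B3LYP-D3(BJ)/def2-SVP in the gas phase for the acetoxy member. The carbonyl cases begin with a reaction energy of -91.6 kcal/mol in electronic energy between the separate, relaxed molecules of the two sides at ωB97M-V/def2-TZVP//B3LYP-D3(BJ)/def2-SVP in the gas phase for the acetyl member. Next to it stands a reaction energy of -91.3 kcal/mol in electronic energy between the separate, relaxed molecules of the two sides at ωB97M-V/def2-TZVP//B3LYP-D3(BJ)/def2-SVP in the gas phase for the methoxycarbonyl member. The third carbonyl case has a reaction energy of -91.6 kcal/mol in electronic energy between the separate, relaxed molecules of the two sides at ωB97M-V/def2-TZVP//B3LYP-D3(BJ)/def2-SVP in the gas phase for the propanoyl member. That leaves the methylene case, with a reaction energy of -90.8 kcal/mol in electronic energy between the separate, relaxed molecules of the two sides at ωB97M-V/def2-TZVP//B3LYP-D3(BJ)/def2-SVP in the gas phase for the methoxymethyl member.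

A second quantity is a distance. How far apart do the optimised saddle points hold the two carbons of one forming bond? The oxygen pair has C3-C6 at 2.38 Å at the transition state of the ethoxy member and C3-C6 at 2.38 Å at the transition state of the acetoxy member. The carbonyl trio has C3-C6 at 2.39 Å at the transition state of the acetyl member, C3-C6 at 2.38 Å at the transition state of the methoxycarbonyl member and C3-C6 at 2.39 Å at the transition state of the propanoyl member. The methylene case stands with C3-C6 at 2.39 Å at the transition state of the methoxymethyl member.

A distance leaves open how much bonding exists at that point, and for that the measure is the bond order. The bond orders are of Wiberg's kind, in the IAO basis, at B3LYP-D3(BJ)/def2-SVP. How far has each new bond come, and is one of the two in front? Starting again from the oxygen pair, C3-C6 stands at 17% of its change in bond order at the transition state of the ethoxy member, and S9-C5 stands at 21% of its change in bond order. In the computed comparison, S9-C5 and C3-C6 are about equally far along at the transition state of the ethoxy member. For the second of the pair, C3-C6 stands at 18% of its change in bond order at the transition state of the acetoxy member, and S9-C5 stands at 20% of its change in bond order. The comparison there reads the same way: at the transition state of the acetoxy member, S9-C5 and C3-C6 are about equally far along.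

Do the other joining atoms give a different mean? Among the carbonyl cases, on average the two forming bonds stand at 19% of their change in bond order at the transition state of the acetyl member, and on average the two forming bonds stand at 19% of their change in bond order at the transition state of the methoxycarbonyl member. The two remaining groups complete the count: on average the two forming bonds stand at 19% of their change in bond order at the transition state of the propanoyl member, and on average the two forming bonds stand at 19% of their change in bond order at the transition state of the methoxymethyl member.

One further measure condenses the two bonds into a single figure: how evenly do they change? Through oxygen the calculation arrives at a synchronicity of 0.90 at the transition state of the ethoxy member and a synchronicity of 0.93 at the transition state of the acetoxy member. Through a carbonyl carbon there stand a synchronicity of 0.91 at the transition state of the acetyl member, a synchronicity of 0.92 at the transition state of the methoxycarbonyl member and a synchronicity of 0.92 at the transition state of the propanoyl member. The methylene case adds a synchronicity of 0.92 at the transition state of the methoxymethyl member.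

Where on the path from the separated molecules to the ring does the saddle point lie? The transition state is early in all six members.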